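Read the groups off the drawing: `CC(C)(C)[C:3]1([N+:5](=[O:8])[O-:2])CC[CH2:1]1>>CC(C)(C)[C:3]1=[CH:1]CC1.[N:5](=[O:8])[OH:2]`. The step drawn here, read from left to right, is a five-centre loss of nitrous acid from a nitroalkane. What sits on the reacting atoms? C3 carries a nitro group and a tert-butyl group. Its neighbour in the ring, C1, is a methylene carbon, and you will find that H1 is one of the two hydrogens on it. Now look closely at the nitro group: it is drawn with a positive charge on N5, a double bond from N5 to O8, and a negative charge on O2.

What is the reactant as a whole? It is one molecule, a four-membered carbon ring with both of those groups on a single ring carbon. And the product side? There you have two separate molecules. One is `CC(C)(C)[C:3]1=[CH:1]CC1`, a four-membered carbon ring with a double bond in it. The other is `[O:8]=[N:5][OH:2]`, nitrous acid. Where have the atoms of the nitro group gone? N5, O8 and O2 all stand in that second molecule, and H1 stands there with them.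

Which bonds change, then? H1-O2 forms, and it is the one new bond between atoms that were apart. H1-C1 breaks, and C3-N5 breaks. C1-C3 rises to a double bond. And the charges? Each molecule on the product side is neutral as drawn.

Both reaction energies are differences between the separate, relaxed molecules of the two sides, product side less reactant side; throughout this class one molecule becomes two; energies, geometries and harmonic frequencies alike come from B3LYP-D3(BJ)/def2-SVP, gas phase. This step's reaction energy: 30.4 kcal/mol in electronic energy, 25.7 kcal/mol with zero-point energy; the correction is -4.7 kcal/mol. Splitting one molecule into two turns some vibrations into free motion; each vibration holds zero-point energy even at absolute zero, and the product side carries less of that energy: the shortfall is the correction. Over 8,900 computed steps of every class in which one molecule becomes two (up to 27 non-hydrogen atoms), the corrections have their median at -3.7 kcal/mol; -5.0 kcal/mol to -2.4 kcal/mol holds four in five; so the rule by the count of molecules reads, for a step of no known class: its electronic reaction energy less 3.7 kcal/mol, with 1.3 kcal/mol as the margin. In this one class 94 steps are counted: median correction -4.4 kcal/mol, four fifths of them between -4.7 kcal/mol and -3.8 kcal/mol; this step's own correction lies at the lower end of that range. The reaction energy with zero-point energy of a further step of this class is estimated as its electronic reaction energy less 4.4 kcal/mol, the margin being 0.6 kcal/mol, that range's farthest reach from its median, which covers at least four in five of the counted steps; a margin here is on the correction alone, not on the reaction energy's own accuracy. Here the rule by the count of molecules yields 26.7 kcal/mol and the calculation 25.7 kcal/mol: a gap of 1.0 kcal/mol, inside that rule's margin of 1.3 kcal/mol. By the class's median, 30.4 kcal/mol less 4.4 kcal/mol, the estimate for this step is 26.0 kcal/mol: a gap of 0.3 kcal/mol to the computed 25.7 kcal/mol, inside the class's margin of 0.6 kcal/mol; of the two the class's rule lands nearer.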